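What does the step `c1ccc([C:1]#[CH:5])nc1.C[S:2][OH:9]>>C[S@@:2](/[CH:5]=[CH:1]/c1ccccn1)=[O:9]` do at its reacting atoms, and what barrier does it have? The bonds to be made are C1-H9 and C5-S2, and the bond to be broken is O9-H9. As drawn, from left to right, this step is a syn addition of a sulfenic acid to an alkyne over five centres, giving the vinyl sulfoxide. The alkyne `[CH:5]#[C:1]c1ccccn1` is a pyridine ring with the ethynyl group on the ring carbon next to the nitrogen: C1 is the alkyne carbon joined to that ring carbon, and C5 is the alkyne end and bears one hydrogen. The sulfenic acid `C[S:2][OH:9]` has a methyl group and O9 on S2, and O9 bears H9. C1-C5 is a triple bond in the alkyne and a double bond in the product `C[S@:2](=[O:9])/[CH:5]=[CH:1]/c1ccccn1`, and S2-O9 goes from a single to a double bond as drawn. New in that product are the former H9 on C1 and S2 on C5, with the sulfur now a sulfoxide centre whose oxygen O9 bears no hydrogen. As drawn, S2 and the pyridine ring stand trans across C1-C5. On geometries from B3LYP-D3(BJ)/def2-SVP throughout: electronic energies in the gas phase, with barriers from the separated molecules. At B3LYP-D3(BJ)/def2-SVP this step's barrier is 8.0 kcal/mol, at B3LYP-D3(BJ)/def2-TZVP 9.8 kcal/mol: a move by +1.8 kcal/mol. In its class, 338 steps computed alike, the same change comes to +1.7 kcal/mol in the median and to between +1.2 kcal/mol and +2.8 kcal/mol in eight of ten: this step lies inside that span. For a next step computed alike, put the B3LYP-D3(BJ)/def2-TZVP barrier at the B3LYP-D3(BJ)/def2-SVP barrier plus the class's median, allowance 1.1 kcal/mol: eight of ten or more of the steps counted came within the allowance. By themselves this step's two barriers differ by 1.8 kcal/mol; adding the median gives 9.7 kcal/mol and leaves 0.1 kcal/mol: within the allowance. This step belongs to the 338 steps counted.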